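Which bonds have to be made and broken in the step `C=[C:8]=[O:1].O=[C:2]=[CH:6]Cl>>C=[C:8]1[O:1][C:2](=O)[C@H:6]1Cl`, and what sits at the reacting atoms? The step drawn here, read from left to right, is a [2+2] cycloaddition of two ketenes to a 4-alkylidene beta-lactone (the diketene type).

Two bonds have to be made, C6-C8 and C2-O1, and no bond has to be broken outright: the remaining change lies in two double bonds. C6-C2 drops to a single bond, and C8-O1 drops to a single bond.

The molecule `C=[C:8]=[O:1]` is ketene itself. Its C8 stands between O1 and a methylene end that carries two hydrogens, and C8 bears no substituent. Of its two adjoining double bonds, the one to O1 reacts, and the one to the methylene end stays as drawn.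

The molecule `O=[C:2]=[CH:6]Cl` is chloroketene. Its C2 stands between C6 and a terminal oxygen that bears no label. C6 carries one chlorine and one hydrogen. Here the double bond to C6 reacts, and the double bond to the unlabelled oxygen stays as drawn.

The pairing crosses between the two molecules. C6, the chlorine-bearing end of chloroketene, joins C8, the inner carbon of ketene. O1, the oxygen end of ketene, joins C2, the inner carbon of chloroketene.

The product `C=[C:8]1[O:1][C:2](=O)[C@H:6]1Cl` holds a new four-membered ring of three carbons and one oxygen. In it C8 bears an exocyclic methylene group, C2 a carbonyl oxygen, and C6 its chlorine and hydrogen, drawn with one defined configuration.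

The geometries come from B3LYP-D3(BJ)/def2-SVP; the barriers, electronic energies in the gas phase, count from the separated molecules. Between B3LYP-D3(BJ)/def2-SVP and B3LYP-D3(BJ)/def2-TZVP this step's barrier moves by +1.3 kcal/mol: from 17.5 kcal/mol to 18.8 kcal/mol. That move has a median of +2.5 kcal/mol in its class (266 steps computed alike) and runs from +1.2 kcal/mol to +3.4 kcal/mol in eight of ten: this step lies inside that span. A next step of this class computed alike: its barrier at B3LYP-D3(BJ)/def2-SVP plus the class's median, give or take 1.3 kcal/mol, is what to expect at B3LYP-D3(BJ)/def2-TZVP: it held in eight of ten or more of these steps. Tried on this step: 20.0 kcal/mol expected, 18.8 kcal/mol found at B3LYP-D3(BJ)/def2-TZVP: off by 1.2 kcal/mol, inside the allowance.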